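`COC(OC)c1cc[c:3]([O:7]/[CH:4]=[N:6]/C)nc1`

C3-N6 has to be made and C3-O7 has to be broken in `COC(OC)c1cc[c:3]([O:7]/[CH:4]=[N:6]/C)nc1>>COC(OC)c1cc[c:3]([N:6](C)[CH:4]=[O:7])nc1`. As drawn, from left to right, this step is a Chapman rearrangement. In the reactant O7 links the ring carbon C3 to C4, and C4 carries a double bond to N6, which bears a methyl group. In the product N6 stands on C3 and keeps its methyl group, while C4 and O7 make up a formyl group. O7-C4 rises to a double bond, and C4-N6 drops to a single bond. The ring and its dimethoxymethyl substituent are drawn alike on both sides. How high is the saddle point between these two structures? And when a single number is quoted as the barrier, which kind of energy does it stand for, and from which point is it counted?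

Here the level is ωB97M-V/def2-TZVP//B3LYP-D3(BJ)/def2-SVP in the gas phase, energies are told in electronic energy and a barrier is measured from the reactant at its lowest located minimum, save where something else is named. On that footing the step faces a 40.1 kcal/mol barrier at ωB97M-V/def2-TZVP//B3LYP-D3(BJ)/def2-SVP in the gas phase, in electronic energy, above the reactant at its lowest located minimum. The bare electronic energy is the bottom rung of a ladder of kinds of energy. Zero-point energy is the vibrational energy that a molecule retains in its lowest quantum state. With it included, the calculation arrives at a 38.8 kcal/mol barrier at ωB97M-V/def2-TZVP//B3LYP-D3(BJ)/def2-SVP in the gas phase, in electronic energy with zero-point energy, above the reactant at its lowest located minimum. At B3LYP-D3(BJ)/def2-SVP in the gas phase, electronic energy with zero-point energy in place of electronic energy lowers the barrier, counted from the reactant at its lowest located minimum, by 1.3 kcal/mol. The next rung brings a 38.6 kcal/mol barrier at ωB97M-V/def2-TZVP//B3LYP-D3(BJ)/def2-SVP in the gas phase, in enthalpy, above the reactant at its lowest located minimum. At B3LYP-D3(BJ)/def2-SVP in the gas phase, enthalpy in place of electronic energy lowers the barrier, counted from the reactant at its lowest located minimum, by 1.5 kcal/mol. The rung above it brings a 39.6 kcal/mol barrier at ωB97M-V/def2-TZVP//B3LYP-D3(BJ)/def2-SVP in the gas phase, in free energy (harmonic, 1 atm), above the reactant at its lowest located minimum. At B3LYP-D3(BJ)/def2-SVP in the gas phase, free energy (harmonic, 1 atm) in place of electronic energy moves the barrier, counted from the reactant at its lowest located minimum, by 0.5 kcal/mol: the two values count as about the same. A separate treatment of the low modes gives a 39.1 kcal/mol barrier at ωB97M-V/def2-TZVP//B3LYP-D3(BJ)/def2-SVP in the gas phase, in free energy (low modes after Grimme, 1 atm), above the reactant at its lowest located minimum. At B3LYP-D3(BJ)/def2-SVP in the gas phase, free energy (low modes after Grimme, 1 atm) in place of electronic energy moves the barrier, counted from the reactant at its lowest located minimum, by 1.0 kcal/mol: the two values count as about the same. The top rung is the standard state. For the harmonic treatment, the change of standard state brings a 39.6 kcal/mol barrier at ωB97M-V/def2-TZVP//B3LYP-D3(BJ)/def2-SVP in the gas phase, in free energy (harmonic, 1 M), above the reactant at its lowest located minimum. For the separate low-mode treatment, it brings a 39.1 kcal/mol barrier at ωB97M-V/def2-TZVP//B3LYP-D3(BJ)/def2-SVP in the gas phase, in free energy (low modes after Grimme, 1 M), above the reactant at its lowest located minimum.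

From where is the count made? Only one molecule enters this step. The path's own end offers a further zero, and from it the calculation reports a 40.1 kcal/mol barrier at ωB97M-V/def2-TZVP//B3LYP-D3(BJ)/def2-SVP in the gas phase, in electronic energy, above the minimum at the reactant end of the path.

Where does the step lead? The step shows a -21.1 kcal/mol reaction energy at ωB97M-V/def2-TZVP//B3LYP-D3(BJ)/def2-SVP in the gas phase, in electronic energy, between the minima at the two ends of the path. The path carries a -25.0 kcal/mol reaction energy at B3LYP-D3(BJ)/def2-SVP in the gas phase, in electronic energy, between the minima at the two ends of the path.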